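I start with the drawing. The dipole is `COC(=O)[N-:6][N+:9](C)=[CH2:7]`. N6 carries the methoxycarbonyl group, N9 carries a methyl group, and C7 is a methylene end on N9. One alkene is `C[C:3](C=O)=[CH2:4]`, where C3 bears a methyl group and the formyl group, and C4 is a methylene end. The other alkene is `C[C:3]([N+](=O)[O-])=[CH2:4]`, where C3 bears a methyl group and the nitro group. The one change sits on C3 itself, an atom that takes a new bond.

I write the formyl reaction out: `COC(=O)[N-:6][N+:9](C)=[CH2:7].C[C:3](C=O)=[CH2:4]>>COC(=O)[N:6]1[N:9](C)[CH2:7][CH2:4][C@:3]1(C)C=O`. Two bonds form, C7-C4 and N6-C3. C7-N9 drops to a single bond, and so does C4-C3. The nitro reaction is drawn the same way.

What should the change do? The forecaster reasoned that the dipole would donate into the empty orbital of the alkene. It argued that the comparison would reduce to how strongly each group would lower that orbital. The forecaster judged the nitro group a stronger acceptor than the formyl group. It expected the nitro member to have the lower barrier, and it expected some distortion at C3 to moderate the gap.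

The setting, unless another is named: electronic energy, ωB97M-V/def2-TZVP//B3LYP-D3(BJ)/def2-SVP, the gas phase, with a barrier measured from the separated molecules. The members are compared by their exo transition states, and the endo ones are left out. On the direction, the blind forecast that the nitro member would have the lower barrier holds: the barrier in electronic energy above the separated molecules at ωB97M-V/def2-TZVP//B3LYP-D3(BJ)/def2-SVP in the gas phase for the nitro member, 2.4 kcal/mol, is lower than that for the formyl member, 4.3 kcal/mol. The blind forecast of 2.5 kcal/mol for the gap by which the nitro member would lie below the other, both barriers taken in electronic energy above the separated molecules at ωB97M-V/def2-TZVP//B3LYP-D3(BJ)/def2-SVP in the gas phase, came out 0.6 kcal/mol too large, which counts as a hit. I commit to the number itself: the barrier in electronic energy above the separated molecules at ωB97M-V/def2-TZVP//B3LYP-D3(BJ)/def2-SVP in the gas phase of the nitro member lies 1.9 kcal/mol below that of the formyl member.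

Now the two transition states. By bond order is meant the Wiberg bond order in the IAO basis, at B3LYP-D3(BJ)/def2-SVP. The group stands on C3. The bond to ask about next is N6-C3. Here N6-C3 at the transition state of the nitro member, 2.38 Å, is shorter than that bond at the transition state of the formyl member, 2.43 Å.

Then C7-C4, and the progress of both forming bonds. The two members are about the same in the C7-C4 distance, the mean share of their change in bond order that the two forming bonds have made and the synchronicity, all at the transition state.

Within each member, I compare the two forming bonds. At the transition state of the formyl member, C7-C4 is further along than N6-C3, and C7-C4 is further along than N6-C3 at the transition state of the nitro member. I place both on the path as well: the transition state is early in both members.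

Where does the step end? The formyl member ends at `COC(=O)N1N(C)CC[C@]1(C)C=O`, and the nitro member ends at `COC(=O)N1N(C)CC[C@]1(C)[N+](=O)[O-]`. Each product holds a five-membered ring. The reaction energy in electronic energy between the separate, relaxed molecules of the two sides at ωB97M-V/def2-TZVP//B3LYP-D3(BJ)/def2-SVP in the gas phase for the nitro member, -55.3 kcal/mol, is lower than that for the formyl member, -48.2 kcal/mol.

One check remains on the barriers. The barrier in electronic energy above the separated molecules at B3LYP-D3(BJ)/def2-SVP in the gas phase for the nitro member, -4.6 kcal/mol, is lower than that for the formyl member, -2.8 kcal/mol.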